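`COC(=O)C[C@H:8](C)[C:6](=O)[N:3]=[N+:4]=[N-:1]>>COC(=O)C[C@H:8](C)[N:3]=[C:6]=O.[N:4]#[N:1]`

`CC(C)(C)[C@@H:8](C)[C:6](=O)[N:3]=[N+:4]=[N-:1]>>CC(C)(C)[C@@H:8](C)[N:3]=[C:6]=O.[N:4]#[N:1]`

The two reactions shown share their class: either one, taken from left to right as drawn, is a Curtius rearrangement.

A single group separates the two structures: on C8 the (methoxycarbonyl)methyl member carries a methylene linked to a methyl ester, where the tert-butyl member carries a tert-butyl group. The left-hand side of each reaction is one molecule, an acyl azide, in which C6 bears a doubly bonded oxygen and links C8 to the chain N3, N4, N1. The right-hand side is two molecules: an isocyanate, with N3 on C8 and C6 between N3 and the oxygen, and a molecule of dinitrogen made up of N4 and N1. The bond changes are the same in both members. C8-N3 is the new bond of the right-hand side. C8-C6 and N3-N4 are gone from it. C6-N3, single on the left, rises to a double bond; N4-N1, double on the left, is triple on the right. On both sides the varied group stands on C8, an atom whose bonds change. Its own atoms are next to C8 or further off: in the (methoxycarbonyl)methyl member the methylene carbon is next to C8 and the ester group lies one atom beyond it; in the tert-butyl member the quaternary carbon is next to C8 and its three methyl groups lie beyond it.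

One definition serves both members: right-hand side less left-hand side, taken between the separate, relaxed molecules of the two sides; the level B3LYP-D3(BJ)/def2-SVP and electronic energy are common to the four reaction energies; the same structures, those optimised in the gas phase, are used in both media; two reaction energies within 1.0 kcal/mol of each other are too close to call; otherwise the more negative one is named as the lower.

For the reaction energy in the gas phase the calculation returns -44.1 kcal/mol for the (methoxycarbonyl)methyl member and -45.7 kcal/mol for the tert-butyl member, so that the tert-butyl member lies 1.6 kcal/mol lower.

The (methoxycarbonyl)methyl member has a reaction energy of -43.7 kcal/mol in a conductor-like polarizable continuum model of toluene, the tert-butyl member one of -45.5 kcal/mol: the tert-butyl member is lower in reaction energy by 1.8 kcal/mol.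

The difference, the tert-butyl member's reaction energy less the (methoxycarbonyl)methyl member's, is itself a reaction energy: that of a formal exchange, the tert-butyl member's reaction run forwards and the (methoxycarbonyl)methyl member's run backwards.

Putting the conductor-like model of toluene in place of the gas phase shifts the (methoxycarbonyl)methyl member's reaction energy by +0.4 kcal/mol and the tert-butyl member's by +0.2 kcal/mol; with its sign, the difference is -1.6 kcal/mol before and -1.8 kcal/mol after the change, 0.2 kcal/mol apart.

From 203 reactions of this class 297 pairs were formed and counted: a reaction energy shifts by 0.3 kcal/mol in the median, a difference by 0.2 kcal/mol (sizes only); eight in ten differences change by 0.5 kcal/mol at most; a lower member is named in the gas phase in 148 pairs; in the conductor-like model of toluene that member stays lower in 139, gives way in none, and the call is too close in 9; the pairs counted for the class include this pair.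

Given a further pair from this class, the difference in the gas phase is kept as the estimate in the conductor-like model of toluene, with 0.5 kcal/mol either way covering eight cases out of ten; in 139 of the 148 ranked pairs the lower member stays the same; a difference changes by 0.2 kcal/mol in the median, a reaction energy on its own shifts by 0.3 kcal/mol: more, though not twice as much; what is measured is the change of medium, not the error of the continuum model.

In this pair the difference changes by 0.2 kcal/mol, within the rule's 0.5 kcal/mol; the tert-butyl member stays the lower member, in the gas phase and in the conductor-like model of toluene.

How often such an estimate holds was counted on some computed cases of the class; for further cases it may hold less often.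

With the geometries unchanged, a better level, ωB97M-V/def2-TZVP, gives gas-phase reaction energies of -52.0 kcal/mol for the (methoxycarbonyl)methyl member and -54.8 kcal/mol for the tert-butyl member.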